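`C=[CH:6]C.C[C:4](N)(N)[CH:8]=O`

The bonds change in a ring of four atoms at the saddle point, C4, H6, C6 and C8, in the reaction `C=[CH:6]C.C[C:4](N)(N)[CH:8]=O>>C[CH:4](N)N.C=[C:6](C)[CH:8]=O`. What changes in this step is this: a carbon-carbon bond forms, a carbon-hydrogen bond forms, a carbon-carbon bond breaks and a carbon-hydrogen bond breaks; the class of this step holds steps that start from two molecules, taken from a public data set and computed anew, that share one pattern of such changes with it. In the steps of one class the same bonds change and the same ones share an atom; the members have at most 10 non-hydrogen atoms.

What are the two molecules, and what do the reacting atoms carry? One molecule is propene. Its central carbon, C6, bears H6, a methyl group and a double bond to a methylene end. The other molecule is an aldehyde. Its carbon C4 bears a methyl group, two amino groups and the aldehyde carbon C8, and C8 bears a hydrogen of its own and a double bond to oxygen.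

Which bonds change between these atoms? On propene, C6-H6 breaks. On the aldehyde, C4-C8 breaks. C4-H6 forms and C8-C6 forms, each joining an atom of one molecule to an atom of the other.

What is new in the products? In `C[CH:4](N)N`, a diamine, C4 bears the former H6 where the aldehyde carbon stood. In `C=[C:6](C)[CH:8]=O`, an unsaturated aldehyde, C6 bears the aldehyde carbon C8 where H6 stood.

Measured from the separated molecules, the two barriers share one level, B3LYP-D3(BJ)/def2-SVP in the gas phase, which also gave geometries and harmonic frequencies; in this class two molecules meet at the saddle point. Vibrations keep half a quantum each even at absolute zero: the zero-point energy; its change on the way to the saddle point goes into the barrier. This step's barrier goes from 68.5 kcal/mol in electronic energy to 67.6 kcal/mol with zero-point energy: by -0.9 kcal/mol. 85 of this class's steps give a median correction of -1.5 kcal/mol; their middle four fifths span -2.5 kcal/mol to -0.6 kcal/mol; the step told here lies inside that range. The rule to carry over: electronic barrier less 1.5 kcal/mol gives the barrier with zero-point energy, within 1.0 kcal/mol for at least four in five counted steps. Checked on this step itself: 67.0 kcal/mol from the rule, 67.6 kcal/mol from the calculation, a distance of 0.6 kcal/mol, inside the margin.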